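The reactant is an open chain: an enamine carbon-carbon double bond that bears a methyl and an amino group, then a methylene group, then a carbon that carries two hydroxyl groups. The products are formic acid and an allylic amine.

`C/[C:3](N)=[CH:2]/[CH2:9][CH:4](O)[OH:7]>>O[CH:4]=[O:7].C[CH:3](N)[CH:2]=[CH2:9]`

C3-H7 forms, while O7-H7 breaks and C4-C9 breaks, and the reacting atoms form a ring of six atoms at the transition state. For the two product molecules, at the product end of the path the product molecules lie side by side in one complex.

Reactant end of the path, transition state, product end: in that order, the named atoms' IAO charges, at B3LYP-D3(BJ)/def2-SVP, in e: H7 0.33, 0.27, 0.16; O7 -0.54, -0.46, -0.48; C4 0.29, 0.34, 0.41; C9 -0.27, -0.38, -0.30; C2 -0.29, -0.10, -0.12; C3 0.15, -0.02, 0.00.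

C3 is the alkene carbon that bears the methyl and the amino group, and it is the atom that receives H7; the largest shift toward negative charge among the named atoms on the way to the transition state is C3's: 0.17 e. Its neighbour C2 is the other alkene carbon, placed between C3 and the methylene carbon C9; the largest shift toward positive charge among the named atoms on the way to the transition state is C2's: 0.19 e.

Bond by bond, the Wiberg order (IAO basis, at B3LYP-D3(BJ)/def2-SVP) at the reactant end of the path, the transition state, the product end: C3-H7 0.01, 0.34, 0.89; O7-H7 0.82, 0.49, 0.01; C4-C9 0.97, 0.37, 0.00; C4-O7 1.01, 1.35, 1.77; C9-C2 1.03, 1.48, 1.97; C3-C2 1.69, 1.34, 1.01.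

C4-C9 joins the carbon with the two hydroxyl groups to the methylene group, and C3-H7 is the new bond from the amino-bearing carbon to the hydroxyl hydrogen; of the bonds that form or break, C4-C9, which breaks, has come furthest at the transition state, 62% of its change in bond order, and C3-H7, which forms, least, 37%. C3-H7 and O7-H7 make up 50% and 48% of the stretching of the three forming and breaking bonds in the transition state's imaginary mode (1290i cm-1): the largest shares. Added up over the changing bonds that end at one atom, the Wiberg orders at the reactant end of the path, at the transition state and at the product end come to: C3 (C3-H7 and C3-C2): 1.70, 1.68, 1.90, at the transition state neither lowest nor highest by as much as 0.10; C2 (C9-C2 and C3-C2): 2.72, 2.82, 2.98, at the transition state neither lowest nor highest by as much as 0.10. For the transfer of H7 and the release of formic acid in the same step, the calculation gives a barrier of 53.6 kcal/mol in electronic energy above the minimum at the reactant end of the path at ωB97M-V/def2-TZVP//B3LYP-D3(BJ)/def2-SVP in the gas phase.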